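Look first at what sits on the reacting atoms. The reactant `C1[C@@H]2C[C@:2]2([OH:8])[CH2:9]1` is a fused bicycle: a ring of four carbons and a ring of three carbons share one bond, and C2 is one end of that shared bond. C2 carries the hydroxyl group, O8 with its hydrogen H8. Its neighbour C9 is a methylene member of the four-carbon ring. In the product `C([C@@H]1C[C:2]1=[O:8])[CH3:9]` the small ring is still there, C2 now bears a carbonyl oxygen, and C9 ends an ethyl chain.

Which bonds have to change? C2-C9 breaks, and with it the four-carbon ring opens. O8-H8 breaks. C9-H8 forms. O8-C2 rises to a double bond. At the transition state the reacting atoms O8, C2, C9 and H8 make a ring of four atoms.

What would you say with nothing but these drawings? The forecaster reasoned that a hydrogen shift across four centres should be costly, since the hydrogen would have to bridge two atoms set at a poor angle. It thought that opening the fused skeleton would bring relief at once and that the oxygen would support the developing carbonyl. The forecaster judged the pull from the product side to be moderate, so it expected a barrier between that of an ordinary pericyclic step and that of an unassisted four-centre shift. On sequence, the forecaster pictured the ring bond stretching, the hydroxyl bond loosening as density moved toward the carbonyl, and the new bond to hydrogen forming only once C9 looked like a carbanion end. It therefore expected O8-H8 to change before C9-H8. The forecaster concluded that the transition state would be central and that the motion would run in two stages.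

Now walk the path with me. Two conventions come in here. On energies, what follows is electronic energy at B3LYP-D3(BJ)/def2-SVP in the gas phase wherever nothing else is named, with each barrier counted from the minimum at the reactant end of the path. On bonds, by bond order is meant the Wiberg bond order in the IAO basis.

Where do the four atoms stand near the reactant end? Keep your eye on the gap between H8 and C9: 5% into the stretch of the path in which the bonds change, the electronic energy at B3LYP-D3(BJ)/def2-SVP in the gas phase stands at 38.0 kcal/mol above the minimum at the reactant end of the path; C9-H8 is 2.02 Å long (bond order 0.01), O8-H8 is 0.98 Å long (0.78), C2-C9 is 1.81 Å long (0.89).

How high is the top? At the saddle point the calculation finds a 79.5 kcal/mol barrier in electronic energy above the minimum at the reactant end of the path at B3LYP-D3(BJ)/def2-SVP in the gas phase. On the same geometry, the second method yields an 81.1 kcal/mol barrier in electronic energy above the minimum at the reactant end of the path at ωB97M-V/def2-TZVP//B3LYP-D3(BJ)/def2-SVP in the gas phase. Set against that height, the blind forecast of 42.0 kcal/mol for the barrier in electronic energy above the minimum at the reactant end of the path at B3LYP-D3(BJ)/def2-SVP in the gas phase was 37.5 kcal/mol too low.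

And where on the path is that top? The transition state lies at 35% of the stretch of the path in which the bonds change. As to its position, the blind forecast that the transition state would be central holds: judged by how far the bond changes have come, the transition state is central.

Next, look on the product side of the saddle point, and ask where H8 now belongs and what remains between C2 and C9: 75% into the stretch of the path in which the bonds change, the electronic energy at B3LYP-D3(BJ)/def2-SVP in the gas phase stands at 43.1 kcal/mol above the minimum at the reactant end of the path; C9-H8 is 1.08 Å long (bond order 0.76), O8-H8 is 1.79 Å long (0.01), C2-C9 is 2.09 Å long (0.10).

Do the bonds go in turn? The blind forecast that O8-H8 would change before C9-H8 along the path stays open: the calculation does not settle it.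

That leaves the shape of the whole journey: the forecast that the path would run in two stages does not hold: along the path the bonds change in one stage.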